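`[H]/N=[C:7]1\CC[NH:5]1.[CH2:6]=[CH2:8]`

The ring in which the bonds change holds four atoms at the saddle point: C7, N5, C8 and C6. They are the labelled atoms of the reaction `[H]/N=[C:7]1\CC[NH:5]1.[CH2:6]=[CH2:8]>>N=[C:7]1CC[NH:5][CH2:8][CH2:6]1`. The class of this step gathers steps that start from two molecules, drawn from a public data set and recomputed at one level, in each of which, as here, a carbon-carbon bond forms, a carbon-nitrogen bond forms, a carbon-nitrogen bond breaks and a carbon-carbon double bond becomes a single bond. In the steps of one class the same bonds change and the same ones share an atom; the members have at most 10 non-hydrogen atoms.

What are the two molecules? One is a ring of four atoms. C7 and N5 are directly bonded, and a chain of two methylene groups links them the other way round the ring. N5 carries one hydrogen. C7 carries no hydrogen: outside the ring it is doubly bonded to a nitrogen that bears one hydrogen. The other molecule is ethene, with C6 and C8 doubly bonded and two hydrogens on each.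

Which bonds change, and between which atoms? C6-C7 forms, joining one end of ethene to the ring carbon that bears the doubly bonded nitrogen. C8-N5 forms, joining the other end of ethene to the ring nitrogen. N5-C7 breaks, and it is the one bond of the four-atom ring that is lost. C6-C8 drops to a single bond.

What is new in the product? It has a ring of six atoms, in which C6 and C8 stand as neighbouring methylene groups between C7 and N5. N5 now bears C8, a methylene carbon and its hydrogen. C7 now bears C6, a methylene carbon and the doubly bonded nitrogen.

In this class two molecules meet at the saddle point; level, geometries and harmonic frequencies: B3LYP-D3(BJ)/def2-SVP; ideal gases, 298.15 K, 1 atm each; barriers count from the separated molecules. To the electronic barrier are added the changes in zero-point energy and thermal enthalpy and the entropy term, which is minus the temperature times the change in entropy. This step has an electronic barrier of 54.3 kcal/mol; in free energy it stands at 66.6 kcal/mol: a correction of +12.3 kcal/mol. The entropy term alone comes to +12.3 kcal/mol: at the saddle point two molecules move as one unit, and free motion has turned into vibration. 210 of this class's steps give a median correction of +14.1 kcal/mol; their middle four fifths span +12.6 kcal/mol to +15.5 kcal/mol; the step told here lies under that range. An estimate for a further step of the class: its electronic barrier and 14.1 kcal/mol on top, give or take 1.5 kcal/mol; at least four counted steps in five bear that out. This step's own sum, 68.4 kcal/mol, misses the computed 66.6 kcal/mol by 1.8 kcal/mol: outside the margin.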